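`C[C:9]1=[C:1](C(F)(F)F)[C:5](=[O:6])[C:3](=[O:2])[O:7]1>>C[C:9]([C:1](C(F)(F)F)=[C:5]=[O:6])=[O:7].[C-:3]#[O+:2]`

`COC(=O)[C:1]1=[C:9](C)[O:7][C:3](=[O:2])[C:5]1=[O:6]>>COC(=O)[C:1]([C:9](C)=[O:7])=[C:5]=[O:6].[C-:3]#[O+:2]`

The two reactions shown share their class: either one, taken from left to right as drawn, is a loss of carbon monoxide from a furan-2,3-dione to an alpha-oxoketene.

The trifluoromethyl member and the methoxycarbonyl member share one skeleton on the left-hand side: a five-membered ring of four carbon atoms and one oxygen atom. In both, the ring runs from C1 through C5, C3, O7 and C9 back to C1, with O6 on C5, O2 on C3 and a methyl group on C9. The right-hand side of each reaction holds two molecules: an open-chain alpha-oxoketene, which contains C1, C5, O6, C9 and O7, and carbon monoxide, which consists of C3 and O2. In both members the O7-C3 bond breaks and the C3-C5 bond breaks, and the ring is gone on the right-hand side. O7-C9 rises to a double bond, C5-C1 rises to a double bond, C1-C9 drops to a single bond, and C3-O2 rises to a triple bond. The one changed group is a trifluoromethyl group in the first member and a methoxycarbonyl group in the second, each bonded through its carbon atom. On both sides of each reaction it sits on C1, an end of C5-C1 and of C1-C9. C1 stands next to C5, an end of the broken C3-C5 bond.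

Only the level changes; the reaction energies stay electronic and in the gas phase; lower means further towards the negative; at 1.0 kcal/mol or less apart, two reaction energies are too close to call; the four numbers rest on the structures optimised at B3LYP-D3(BJ)/def2-SVP; for both members the reaction energy is taken between the separate, relaxed molecules of the two sides, right-hand side less left-hand side.

The trifluoromethyl member's reaction energy at M06-2X/def2-TZVP amounts to 14.2 kcal/mol, the methoxycarbonyl member's to 12.0 kcal/mol; the difference comes to 2.2 kcal/mol, and the lower value belongs to the methoxycarbonyl member.

At ωB97M-V/def2-TZVP the trifluoromethyl member shows a reaction energy of 13.9 kcal/mol, the methoxycarbonyl member one of 12.0 kcal/mol: the methoxycarbonyl member is lower in reaction energy by 1.9 kcal/mol.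

Run the methoxycarbonyl member's reaction forwards and the trifluoromethyl member's backwards, on paper: the energy of that exchange is the methoxycarbonyl member's reaction energy less the trifluoromethyl member's.

As the level changes, the trifluoromethyl member's reaction energy shifts by -0.3 kcal/mol, the methoxycarbonyl member's by 0.0 kcal/mol; the difference between the two changes by 0.3 kcal/mol, from -2.2 kcal/mol to -1.9 kcal/mol.

In this class, where 345 pairs of 238 reactions are counted, a reaction energy shifts by 0.6 kcal/mol in the median, a difference by 0.2 kcal/mol (sizes only); eight in ten differences change by 0.7 kcal/mol at most; for the 197 pairs that can be ranked at M06-2X/def2-TZVP, the ranking at ωB97M-V/def2-TZVP is the same in 184, reversed in none and too close to call in 13; this pair was itself counted.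

Given a further pair from this class, the difference at M06-2X/def2-TZVP is kept as the estimate at ωB97M-V/def2-TZVP, with 0.7 kcal/mol either way covering eight cases out of ten; the ranking is kept in 184 of 197 ranked pairs; for a single reaction energy the median shift is 0.6 kcal/mol, two times the difference's 0.2 kcal/mol or more; the accuracy of either level is not what these counts test.

In this pair the difference changes by 0.3 kcal/mol, within the rule's 0.7 kcal/mol; the ranking is the same both times: the methoxycarbonyl member lies lower at M06-2X/def2-TZVP and at ωB97M-V/def2-TZVP.

How often such an estimate holds was counted on some computed cases of the class; for further cases it may hold less often.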